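What could the forecaster see, and what not? It saw the two structures, the bonds that change, the level and the medium. The calculation's numbers stayed hidden from it.

What, then, do the drawings settle? The reactant is `[OH+]=[C:8]([CH:7]=[CH2:1])[C:6](Oc1ccccc1)=[CH2:5]`, an open-chain cation with the protonated carbonyl at C8. The product is `O[C:8]1=[C:6](Oc2ccccc2)[CH2:5][CH2:1][CH+:7]1`. C8 stands between C7 and C6. C7 carries the vinyl end C1, while C6 carries the methylene end C5 and the phenoxy group. The C1-C5 bond forms. C1-C7 drops to a single bond, C6-C5 drops to a single bond, the bond from C8 to its oxygen drops to a single bond, and C6-C8 rises to a double bond. The product holds a five-membered carbon ring, with a hydroxyl on one ring carbon and the positive charge drawn on its neighbour. The drawings leave open how high the climb is, how long the new bond is at the saddle point, and how far the change has gone there.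

The forecaster pictured a delocalized cation along the chain of five carbons. The forecaster reasoned that closing the chain would give a well-stabilized cyclic cation. The forecaster judged the step clearly downhill, and it concluded that the transition state should lie early. The forming bond should then still be long. The forecaster expected a barrier below that of the unsubstituted cation because the phenoxy group and the hydroxyl would stabilize the developing cation, though it was probably mistaken about the hydroxyl, which sits on the middle carbon of that allyl cation and does more to stabilize the open chain. It also expected some cost because the chain ends would have to rotate into alignment and some delocalization would be lost.

Now the tests, beginning with the height of the climb. Any height needs a convention: barriers are counted from the minimum at the reactant end of the path; unless something else is named they are given in free energy (low modes after Grimme, 1 M), in the gas phase, at ωB97M-V/def2-TZVP//B3LYP-D3(BJ)/def2-SVP. The calculation gives a barrier of 11.2 kcal/mol in free energy (low modes after Grimme, 1 M) above the minimum at the reactant end of the path at ωB97M-V/def2-TZVP//B3LYP-D3(BJ)/def2-SVP in the gas phase. The blind forecast of 11.0 kcal/mol for the barrier in free energy (low modes after Grimme, 1 M) above the minimum at the reactant end of the path at ωB97M-V/def2-TZVP//B3LYP-D3(BJ)/def2-SVP in the gas phase came out 0.2 kcal/mol too low, which counts as a hit. The step as a whole comes with a reaction energy of -29.4 kcal/mol in free energy (low modes after Grimme, 1 M) between the minima at the two ends of the path at ωB97M-V/def2-TZVP//B3LYP-D3(BJ)/def2-SVP in the gas phase.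

How open is the ring at the saddle point? The closed bond ends with a C1-C5 distance of 1.54 Å at the product end of the path, and the optimised saddle structure has a C1-C5 distance of 2.32 Å at the transition state. The forecast of 2.18 Å for C1-C5 came out 0.14 Å too short, which counts as a hit.

A single distance leaves the rest of the chain unexamined, and how far the bonds have come needs a measure of its own: by bond order is meant the Wiberg bond order in the IAO basis, by charge the IAO charge, at B3LYP-D3(BJ)/def2-SVP. The new bond enters with a C1-C5 bond order of 0.35 at the transition state. Along the chain the computed structure carries a C1-C7 bond order of 1.46, a C6-C5 bond order of 1.43 and a C7-C8 bond order of 1.38. C1-C5 stands at 32% of its change in bond order. Along the path the bonds change in one stage. The blind forecast that the transition state would be early holds: the transition state is early.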